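Let us put the step on the board, `C=CC[N:8]=[N+:5]=[N-:4].CCOC[C:3]#[CH:2]>>C=CC[n:8]1[n:5][n:4][cH:2][c:3]1COCC`, and begin with the bonds that have to be made: N8-C3 and N4-C2. Neither stands on the left; both stand in the ring on the right. As drawn, no bond has to break: N8-N5, N5-N4 and C3-C2 link the same atoms on both sides, and with the two new bonds they close a ring of five atoms in the product. N8 carries the allyl group, C3 carries the ethoxymethyl chain and C2 carries its hydrogen, so the two substituents stand on neighbouring ring atoms in the product.

As drawn, from left to right, this step is a 1,3-dipolar cycloaddition of an azide to an alkyne.

We work from one set of structures: the saddle point and the minima on both sides were optimised at B3LYP-D3(BJ)/def2-SVP in the gas phase, and each further level we write up is a single point on those geometries. So we ask: how high is the barrier at the geometry's own level? What number does each further level put on this saddle point, and what on the reaction energy?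

The setting, unless another is named: electronic energy, B3LYP-D3(BJ)/def2-SVP, the gas phase, with a barrier measured from the separated molecules.

We start with the geometry's own level, where the calculation gives a barrier that comes to 10.1 kcal/mol above the separated molecules, in electronic energy at B3LYP-D3(BJ)/def2-SVP in the gas phase. For the two ends of the step, the first column of the board carries a reaction energy that comes to -79.2 kcal/mol between the separate, relaxed molecules of the two sides, in electronic energy at B3LYP-D3(BJ)/def2-SVP in the gas phase.

Then we change the basis set alone and write up B3LYP-D3(BJ)/def2-TZVP. What stands in that column? On those geometries the calculation arrives at a barrier that comes to 15.9 kcal/mol above the separated molecules, in electronic energy at B3LYP-D3(BJ)/def2-TZVP//B3LYP-D3(BJ)/def2-SVP in the gas phase. Written as a shift, in electronic energy in the gas phase, the change from B3LYP-D3(BJ)/def2-SVP to B3LYP-D3(BJ)/def2-TZVP//B3LYP-D3(BJ)/def2-SVP raises the barrier, counted from the separated molecules, by 5.8 kcal/mol. Beneath it we note a reaction energy that comes to -69.9 kcal/mol between the separate, relaxed molecules of the two sides, in electronic energy at B3LYP-D3(BJ)/def2-TZVP//B3LYP-D3(BJ)/def2-SVP in the gas phase.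

The next column is B3LYP/6-31G(d). What do we enter there for this saddle point? The calculation now has a barrier that comes to 18.3 kcal/mol above the separated molecules, in electronic energy at B3LYP/6-31G(d)//B3LYP-D3(BJ)/def2-SVP in the gas phase. Against the first column, in electronic energy in the gas phase, the change from B3LYP-D3(BJ)/def2-SVP to B3LYP/6-31G(d)//B3LYP-D3(BJ)/def2-SVP raises the barrier, counted from the separated molecules, by 8.2 kcal/mol. Beside it goes a reaction energy that comes to -72.7 kcal/mol between the separate, relaxed molecules of the two sides, in electronic energy at B3LYP/6-31G(d)//B3LYP-D3(BJ)/def2-SVP in the gas phase.

The final column holds ωB97X-D/def2-SVP, a different functional on the basis set of the geometry's own level. What do we enter there, on the same geometries? On the board goes a barrier that comes to 13.8 kcal/mol above the separated molecules, in electronic energy at ωB97X-D/def2-SVP//B3LYP-D3(BJ)/def2-SVP in the gas phase. Set against the first column once more, in electronic energy in the gas phase, the change from B3LYP-D3(BJ)/def2-SVP to ωB97X-D/def2-SVP//B3LYP-D3(BJ)/def2-SVP raises the barrier, counted from the separated molecules, by 3.7 kcal/mol. For the two ends of the step, we close the column with a reaction energy that comes to -86.2 kcal/mol between the separate, relaxed molecules of the two sides, in electronic energy at ωB97X-D/def2-SVP//B3LYP-D3(BJ)/def2-SVP in the gas phase.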